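The ring of atoms in which the bonds change exists at the saddle point of `O=[C:8](O)[N:9](O)[C:1](O)=[O:7]>>O=[C:8](O)[O:7]/[C:1](O)=[N:9]/O`, and it holds four atoms: C8, N9, C1 and O7. A carbon-oxygen bond forms, a carbon-nitrogen bond breaks, a carbon-nitrogen single bond becomes a double bond and a carbon-oxygen double bond becomes a single bond: this pattern the step shares with the other members of its class, steps that start from one molecule, all from two public data sets, all recomputed at one level. The sorting looks at the changing bonds and at which of them share an atom, at nothing beyond in the molecule; the members hold up to 10 non-hydrogen atoms.

What is the reactant? It is a single molecule built round N9, a nitrogen with three neighbours: a hydroxyl oxygen and the two carbons C8 and C1. Each of these carbons belongs to a carboxyl group, with a hydroxyl group and a doubly bound oxygen of its own. On C1 that doubly bound oxygen is O7; on C8 it is an oxygen with no label.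

Which bonds change, and between which atoms? C8-O7 forms, a new bond from the doubly bound oxygen of one carboxyl group to the carbon of the other, and N9-C8 breaks. N9-C1 rises to a double bond, and C1-O7 drops to a single bond.

What is new in the product? O7 bridges C8 and C1. C8, with its hydroxyl group and doubly bound oxygen, has O7 as its third neighbour. C1, with its hydroxyl group, is doubly bound to N9, and the one other substituent on N9 is its hydroxyl group.

Measured from the minimum at the reactant end of the path, the two barriers share one level, B3LYP-D3(BJ)/def2-SVP, which also gave geometries and harmonic frequencies; the gas counts as ideal, 1 atm, 298.15 K; in this class one molecule passes through the saddle point. The Gibbs free energy of activation is the electronic barrier plus the changes in zero-point energy and thermal enthalpy, plus the entropy term, which is minus the temperature times the change in entropy. The electronic barrier of this step, 46.1 kcal/mol, becomes 45.3 kcal/mol in free energy: the correction amounts to -0.8 kcal/mol. In the 111 steps counted for this class the median correction is -2.3 kcal/mol, four in five from -3.1 kcal/mol to -1.1 kcal/mol; this step's correction lies over that range. A margin of 1.2 kcal/mol around the electronic barrier less 2.3 kcal/mol took in at least four in five of these steps: keep it for a further step. Tried on this step: 46.1 kcal/mol with 2.3 kcal/mol taken off comes to 43.8 kcal/mol; the calculation gives 45.3 kcal/mol: 1.5 kcal/mol off, outside the margin.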